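The drawing `CCC(=O)[C:1](/[CH:5]=[CH:7]\[CH:2]=[CH2:8])=[O:4]>>CCC(=O)[C:1]1=[CH:5][CH:7]=[CH:2][CH2:8][O:4]1` places a propanoyl group on C1, the carbon that carries the oxygen O4, and has C8 as an unsubstituted methylene end at the other terminus of the chain. The step drawn here, read from left to right, is a 6 pi electrocyclic ring closure. On the left stands an open-chain compound with two adjacent carbonyl groups, that of C1 and that of the propanoyl group. From C1 a chain of four carbons runs through C5, C7 and C2 to C8, with double bonds at C7-C5 and C8-C2, and the C7-C5 double bond is drawn cis, with C1 and C2 on the same side of it. Each of C5, C7 and C2 bears a single hydrogen and no substituent. On the right stands a ring of six atoms with one oxygen in it, O4, and C8 is the one ring carbon that has no double bond. The new bond is C8-O4, which closes the ring, and no bond between two atoms is lost outright. C1-O4 drops to a single bond, C7-C5 drops to a single bond and C8-C2 drops to a single bond. C5-C1 rises to a double bond and C2-C7 rises to a double bond. In this class one molecule becomes another; energies, geometries and harmonic frequencies alike come from B3LYP-D3(BJ)/def2-SVP, gas phase; for both reaction energies the reactant side's energy is taken off the product side's: a difference between the reactant and the product, each at its lowest located minimum. This step's reaction energy is -2.7 kcal/mol in electronic energy and -1.0 kcal/mol with zero-point energy: a correction of +1.7 kcal/mol. Zero-point energy is what vibrations hold even at absolute zero; as many molecules leave as entered, and what changes is how stiff the vibrations are. Over 14,077 computed steps of every class in which one molecule becomes another (up to 26 non-hydrogen atoms), the corrections centre on a median of 0.0 kcal/mol, with four in five between -0.9 kcal/mol and +1.8 kcal/mol; a step of an unknown class can go by its electronic reaction energy alone, give or take 1.8 kcal/mol. Counting this class alone, 178 steps give a median correction of +1.9 kcal/mol, four in five between +1.6 kcal/mol and +2.1 kcal/mol; this step lies inside that range. On a further step of the class the estimate of the reaction energy with zero-point energy is its electronic reaction energy plus 1.9 kcal/mol, give or take 0.3 kcal/mol, as far as that range reaches from the median; both margins are on the correction between the two kinds of energy, neither on the level's own error. Worked on this step, the rule by the count of molecules keeps -2.7 kcal/mol; computed: -1.0 kcal/mol; 1.7 kcal/mol apart, inside the count's margin of 1.8 kcal/mol. With the class known, -2.7 kcal/mol plus 1.9 kcal/mol comes to -0.8 kcal/mol, which leaves 0.2 kcal/mol to the computed -1.0 kcal/mol, inside the class's margin of 0.3 kcal/mol; here the class's rule comes nearer.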